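The ketone `FC(F)(F)[C:6]1=[C:7](C2CCC2)[C@@H:4]2CC[C@H:8]1[C:5]2=[O:1]` holds its carbonyl carbon C5 as a one-atom bridge between C4 and C8. Two methylene groups form the other bridge between these same atoms. C4 is bonded to C7, which bears the cyclobutyl group, and C8 is bonded to C6, which bears the trifluoromethyl group. C6 and C7 are joined by a double bond, and with the two methylene carbons, C4, C7, C6 and C8 make up a six-membered ring. As drawn, the step reads `FC(F)(F)[C:6]1=[C:7](C2CCC2)[C@@H:4]2CC[C@H:8]1[C:5]2=[O:1]>>[O+:1]#[C-:5].FC(F)(F)[C:6]1=[CH:8]CC[CH:4]=[C:7]1C1CCC1`.

As drawn, from left to right, this step is a cheletropic loss of carbon monoxide from a cyclic ketone to a diene.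

Both C4-C5 and C8-C5 break, C5-O1 rises to a triple bond, and C5 departs with O1 as carbon monoxide. In the six-membered ring that remains, C4-C7 and C6-C8 rise to double bonds and C7-C6 drops to a single bond, which gives `FC(F)(F)C1=CCCC=C1C1CCC1`. The saddle point of this step and the minima on both sides were optimised at B3LYP-D3(BJ)/def2-SVP in gas phase; every other level in this discussion is a single point on those structures. The discussion concerns this one saddle point and these levels, and it ranks none of them. How high does the saddle point lie above the ketone, and how far does that number differ from level to level?

For the energies, unless something else is named, an energy here is an electronic energy at B3LYP-D3(BJ)/def2-SVP in the gas phase and a barrier is counted from the reactant at its lowest located minimum. The shifts come one level at a time. For the first single point, from B3LYP-D3(BJ)/def2-SVP to B3LYP/6-31G(d)//B3LYP-D3(BJ)/def2-SVP the barrier, counted from the reactant at its lowest located minimum, moves by 0.1 kcal/mol: the two values count as about the same; both barriers are in electronic energy in the gas phase. The dispersion term has its own entry: at B3LYP-D3(BJ)/def2-SVP, in electronic energy, the D3(BJ) dispersion term lowers the barrier, counted from the reactant at its lowest located minimum, by 1.3 kcal/mol. A second functional then enters, with one basis set and then another. From B3LYP-D3(BJ)/def2-SVP to M06-2X/6-31G(d)//B3LYP-D3(BJ)/def2-SVP the barrier, counted from the reactant at its lowest located minimum, moves by 1.0 kcal/mol: the two values count as about the same; both barriers are in electronic energy in the gas phase. From B3LYP-D3(BJ)/def2-SVP to M06-2X/def2-TZVP//B3LYP-D3(BJ)/def2-SVP the barrier, counted from the reactant at its lowest located minimum, moves by 0.8 kcal/mol: the two values count as about the same; both barriers are in electronic energy in the gas phase. The series ends with a third functional and a further basis set: from B3LYP-D3(BJ)/def2-SVP to ωB97X-D/6-311+G(d,p)//B3LYP-D3(BJ)/def2-SVP the barrier, counted from the reactant at its lowest located minimum, rises by 6.4 kcal/mol; both barriers are in electronic energy in the gas phase.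

With the shifts stated, the barriers themselves can stand in the same order. Across the series, one set of structures, the saddle point and the minima on both sides as optimised at B3LYP-D3(BJ)/def2-SVP, gives a barrier in electronic energy above the reactant at its lowest located minimum in the gas phase of 35.2 kcal/mol at B3LYP-D3(BJ)/def2-SVP, 35.1 kcal/mol at B3LYP/6-31G(d), 36.5 kcal/mol at B3LYP/def2-SVP, 36.2 kcal/mol at M06-2X/6-31G(d), 36.0 kcal/mol at M06-2X/def2-TZVP and 41.6 kcal/mol at ωB97X-D/6-311+G(d,p).

Does the energy between the two sides also differ from level to level? The series opens with a reaction energy that comes to 11.8 kcal/mol between the separate, relaxed molecules of the two sides, in electronic energy at B3LYP-D3(BJ)/def2-SVP in the gas phase. Next stand a reaction energy that comes to 7.9 kcal/mol between the separate, relaxed molecules of the two sides, in electronic energy at B3LYP/6-31G(d)//B3LYP-D3(BJ)/def2-SVP in the gas phase and a reaction energy that comes to 7.8 kcal/mol between the separate, relaxed molecules of the two sides, in electronic energy at B3LYP/def2-SVP//B3LYP-D3(BJ)/def2-SVP in the gas phase. The series continues with a reaction energy that comes to 9.9 kcal/mol between the separate, relaxed molecules of the two sides, in electronic energy at M06-2X/6-31G(d)//B3LYP-D3(BJ)/def2-SVP in the gas phase and a reaction energy that comes to 5.8 kcal/mol between the separate, relaxed molecules of the two sides, in electronic energy at M06-2X/def2-TZVP//B3LYP-D3(BJ)/def2-SVP in the gas phase. It closes with a reaction energy that comes to 12.5 kcal/mol between the separate, relaxed molecules of the two sides, in electronic energy at ωB97X-D/6-311+G(d,p)//B3LYP-D3(BJ)/def2-SVP in the gas phase.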